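Before you think about energies, look at what sits on the reacting atoms. Here is one member of the series as drawn, the methoxymethyl case: `COC[N:3]=[N+:6]=[N-:1].C/[CH:2]=[CH:5]/[N+](=O)[O-]>>COC[N:3]1[N:6]=[N:1][C@@H:2](C)[C@@H:5]1[N+](=O)[O-]`. On the alkene `C/[CH:2]=[CH:5]/[N+](=O)[O-]`, which stays the same in all four members, C2 carries a methyl group and C5 carries the nitro group. On the azide, N1 is the end nitrogen with no group on it, N6 is the middle nitrogen, and N3 carries the group that varies.

Which bonds form? The new bonds are N3-C5 and N1-C2, made in the same step, and they close a ring of five atoms: N3, N6, N1, C2 and C5. C5-C2 drops to a single bond, and so does N3-N6.

What differs from member to member? The azide changes, and you can read the change off the drawings: `COC[N:3]=[N+:6]=[N-:1]`, `C[N:3]=[N+:6]=[N-:1]`, `CC[N:3]=[N+:6]=[N-:1]` and `C=C[N:3]=[N+:6]=[N-:1]`. In every one of them a carbon is bonded to N3, the nitrogen that bonds to the nitro-bearing carbon. Methyl and ethyl are plain alkyl groups. Methoxymethyl has an oxygen on the carbon bonded to N3. Vinyl has that carbon in a carbon-carbon double bond.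

What would you forecast from these drawings alone? The forecaster reasoned that the barrier would depend on how well the azide could give electron density to the empty orbital of the alkene. It reasoned that the group on N3 would matter through that donor ability and through any cost at N3 on bonding to C5. The forecaster thought that alkyl groups would act as donors and bring the barrier down. Ethyl should be a slightly stronger donor than methyl, so ethyl should come lowest and methyl just above it. The forecaster expected that the oxygen in methoxymethyl would pull density out of the azide and put its barrier above both simple alkyls. The forecaster argued that vinyl would draw density away from the azide core through conjugation with N3. Forming the ring should also give up part of that conjugation, so vinyl should have the highest barrier.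

Now to the calculation, with one convention to fix: unless something else is named, an energy here is an electronic energy at ωB97M-V/def2-TZVP on geometries from B3LYP-D3(BJ)/def2-SVP in the gas phase and a barrier is counted from the separated molecules.

How high are the four barriers? The blind forecast that the barriers would rise in the order the ethyl member, the methyl member, the methoxymethyl member and the vinyl member holds as far as the calculation tells them apart: in rising order of the barrier in electronic energy above the separated molecules at ωB97M-V/def2-TZVP//B3LYP-D3(BJ)/def2-SVP in the gas phase: the methyl member, 17.3 kcal/mol, and the ethyl member, 17.4 kcal/mol, about the same; the methoxymethyl member, 19.1 kcal/mol, and the vinyl member, 19.8 kcal/mol, about the same. The calculation gives a range of 2.5 kcal/mol between the lowest and the highest value of the barrier in electronic energy above the separated molecules at ωB97M-V/def2-TZVP//B3LYP-D3(BJ)/def2-SVP in the gas phase in the series.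

Does the reaction energy change along with the barrier? In rising order of the reaction energy in electronic energy between the separate, relaxed molecules of the two sides at ωB97M-V/def2-TZVP//B3LYP-D3(BJ)/def2-SVP in the gas phase: the methoxymethyl member, -33.1 kcal/mol, and the methyl member, -33.0 kcal/mol, and the vinyl member, -33.0 kcal/mol, and the ethyl member, -32.7 kcal/mol, about the same.

Now the two forming bonds at the transition state. Begin with methoxymethyl and methyl: N1-C2 at the transition state of the methoxymethyl member, 2.03 Å, is shorter than N3-C5, 2.10 Å, and N1-C2 at the transition state of the methyl member, 2.04 Å, is shorter than N3-C5, 2.13 Å. Then ethyl and vinyl: N3-C5 at the transition state of the ethyl member, 2.12 Å, is longer than N1-C2, 2.03 Å, and N3-C5 at the transition state of the vinyl member, 2.13 Å, is longer than N1-C2, 2.03 Å.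

One term before the next question: by bond order is meant the Wiberg bond order in the IAO basis, at B3LYP-D3(BJ)/def2-SVP. How far has each new bond come at the transition state? Compare the two bonds with methoxymethyl on N3: N3-C5 has made 33% of its change in bond order at the transition state of the methoxymethyl member, and N1-C2 has made 44% of its change in bond order. Move to methyl: N3-C5 has made 32% of its change in bond order at the transition state of the methyl member, and N1-C2 has made 42% of its change in bond order. Take ethyl next: N3-C5 has made 33% of its change in bond order at the transition state of the ethyl member, and N1-C2 has made 43% of its change in bond order. Finish with vinyl: N3-C5 has made 32% of its change in bond order at the transition state of the vinyl member, and N1-C2 has made 42% of its change in bond order. And where does that place the saddle point on the path? The transition state is early in all four members.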